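Of the chair and the boat transition states open to `C=CCSC(=C)COC(C)=O`, which gives the lower barrier, and by how much?

The reaction as drawn is `CC(=O)OC[C:4]([S:5][CH2:3][CH:6]=[CH2:1])=[CH2:8]>>CC(=O)OC[C:4](=[S:5])[CH2:8][CH2:1][CH:6]=[CH2:3]`. The labels give the layout at once. S5 links a three-carbon chain, C3, C6 and C1, with C6 and C1 doubly bonded, to a two-carbon unit, C4 and C8, also doubly bonded. C4 carries the ester arm as well, and this arm stays untouched throughout. One new bond forms, C8-C1, and one bond breaks, S5-C3. In the same step C4-S5 rises to a double bond, C3-C6 rises to a double bond, C8-C4 drops to a single bond and C6-C1 drops to a single bond. The result is the thioketone `[CH2:3]=[CH:6][CH2:1][CH2:8][C:4](=[S:5])COC(C)=O`, with the three-carbon chain now attached at C8.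

The fork therefore lies in no bond at all, for both paths make and break the same ones. It lies in the name. The six reacting atoms form a ring, and at the saddle point they lie roughly as in the chair form of cyclohexane on one path and roughly as in its boat form on the other. Two questions are open. Where along its path does each transition state stand? How high is each barrier?

By bond order is meant the Wiberg bond order in the IAO basis, by charge the IAO charge, at B3LYP-D3(BJ)/def2-SVP. Following each path to its saddle point, the calculation places both at the same stage: the transition state is central in both paths. Set side by side, the two paths are about the same in the mean share of their change in bond order that the two forming and breaking bonds have made, the charge on C8, the charge on C3 and the charge on C1, all at the transition state.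

Now the heights, which share one starting structure. The setting, unless another is named: electronic energy, ωB97M-V/def2-TZVP//B3LYP-D3(BJ)/def2-SVP, the gas phase, with a barrier measured from the reactant at its lowest located minimum. For the two barriers, from the chair path to the boat path the barrier in electronic energy above the reactant at its lowest located minimum at ωB97M-V/def2-TZVP//B3LYP-D3(BJ)/def2-SVP in the gas phase goes up by 4.8 kcal/mol, from 25.5 kcal/mol to 30.3 kcal/mol. On this comparison, the chair path is favoured over the boat path, of the paths computed. Both paths also end at the same structure, and the energy of that end point comes next: the reaction energy in electronic energy between the reactant and the product, each at its lowest located minimum at ωB97M-V/def2-TZVP//B3LYP-D3(BJ)/def2-SVP in the gas phase on the chair path, -2.7 kcal/mol, and that on the boat path, -2.3 kcal/mol, are about the same.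

What, then, sets the two transition states apart? One question concerns how evenly the bond changes run on each path, and here the synchronicity at the chair transition state, 0.88, is larger than that at the boat transition state, 0.78. On the boat path, which of the two drawn bonds has come further? In the calculation, at the boat transition state, S5-C3 is further along than C8-C1. And what of S5, the atom that parts from C3? At this atom, the charge on S5 at the chair transition state, -0.06 e, is more positive than that at the boat transition state, -0.09 e. One further pair of barriers remains to be read beside the first: the barrier in electronic energy above the reactant at its lowest located minimum at B3LYP-D3(BJ)/def2-SVP in the gas phase on the boat path, 22.7 kcal/mol, is higher than that on the chair path, 18.8 kcal/mol.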